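`[C:5]1([C:8]([N:6]([CH2:9][CH2:2]O)[CH2:4]C[OH:10])=[O:1])=[C:7](NC(=S)N[C@H]1c1cc([N+]([O-])=[O:3])ccc1)C`

Start with what stays put. The ring holding C5 and C7 keeps its methyl on C7, its thiocarbonyl between both ring nitrogens, its nitrophenyl group on the carbon bonded to C5, and the carbonyl carbon C8 on C5, while N6 keeps both hydroxyethyl arms, one beginning at C4 and the other at C9. `[C:5]1([C:8]([N:6]([CH2:9][CH2:2]O)[CH2:4]C[OH:10])=[O:1])=[C:7](NC(=S)N[C@H]1c1cc([N+]([O-])=[O:3])ccc1)C` Find the bond from the carbonyl carbon C8 to N6: that is the moving part, and you can read the whole step off it. No bond forms or breaks: this is a turn about the carbon-nitrogen bond of a tertiary amide. Both arms carry the same groups, as you can check by walking from C4 and from C9 out to their hydroxyls. The numbers further down come from a calculation. A neural network potential named OrbMol v2 provided the energies and coordinates. First, though, comes a forecast.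

The forecaster saw the drawing, the kind of step and a note on the starting form, and no number. It reasoned that the C8-N6 link was a tertiary amide, and that turning it would break the overlap between the nitrogen lone pair and the carbonyl, at about the price of an ordinary dialkyl amide in the gas phase. Crowding from C7 and the aryl-bearing ring carbon, it thought, would twist the carbonyl out of the alkene plane, and clashes between the arms on N6 and the ring would ease on rotation, while the alkene, pushed by the ring nitrogen, would donate a little into the carbonyl and compete with N6; both effects pointed to a cheaper turn. At the transition state it pictured N6 pyramidalising and its lone pair leaving conjugation, which would stretch the axis, perhaps with a hydroxyl on one arm donating a hydrogen bond to the exposed nitrogen lone pair. Because the arms were chemically identical, it took the rotation as a mere exchange of them within a chiral environment, with end and start differing only through hydrogen-bond patterns and contacts with the nitro-aryl group. Taking the start for the better-arranged conformer, it placed the end slightly higher.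

Now the calculation. Numbers mean gas-phase electronic energy, counted from the first minimum. The rotation faces an 8.5 kcal/mol barrier. The barrier comes from a single starting conformer. The second minimum sits 3.6 kcal/mol below the first, and the far side carries a return barrier of 12.1 kcal/mol. Just one of the two ways over the top was calculated.

Where do the arms go? C9 and C4 trade places: C9 is on the side of O1 in the first minimum, C4 in the second minimum. The torsion O1-C8-N6-C4 runs from about 170° through 78° at the saddle to about 5°. The torsion angle O1-C8-N6-C9 is about -5° in the first minimum, -52° at the saddle and about 180° in the second minimum. At the transition state C9 and C4 straddle the carbonyl plane and lean toward O1.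

What happens at the axis? At the transition state C8-N6 measures 1.44 Å; it is 1.36 Å in the first minimum and 1.36 Å in the second minimum. The angle sum at N6 moves from 360° through about 340° in the transition state to 360°. C8-C5 runs from 1.50 Å through 1.46 Å at the transition state to 1.50 Å.

What else moves? A turn about C5-C8 comes with the motion. At the transition state the tilt about C5-C8, counted from flat, comes to about 5°; it is about 90° in the first minimum and about 90° in the second minimum. A turn about N6-C9 comes with the motion. The torsion C8-N6-C9-C2 moves from about 90° in the first minimum to 76° at the saddle point and to about 110° in the second minimum. H10 is the hydroxyl hydrogen on the arm through C4, and O3 belongs to the nitro group. H10···O3 stands at 4.4 Å in the transition state, against 6.3 Å in the first minimum and 2.2 Å in the second minimum. OrbMol v2 approximates ωB97M-V in def2-TZVPD.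

How did the forecast fare? The guess of 14.0 kcal/mol for the barrier was 5.5 kcal/mol too high. The guess of 1.0 kcal/mol for end minus start turned out 4.6 kcal/mol too high. For the axis at the transition state the guess, 1.44 Å, equals what was computed.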